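Let us look at the groups around the reacting atoms in `CC[C:8]1=[CH:7][CH2:2][O:9][S@@:6](=O)[CH2:5]1`. The ring has six members. S6 is a sulfur with an oxygen of its own outside the ring, and it is bonded to the ring oxygen O9 and to C5. C5 is a methylene group, bonded to S6 on one side and to C8 on the other. C2 is a second methylene group, bonded to O9 and to C7. C8 carries the ethyl group, C7 carries one hydrogen, and the ring double bond runs between these two. So the ring is made of two parts: the sulfur with its two oxygens, and the chain of four carbons C5, C8, C7 and C2.

Now the whole step as we draw it: `CC[C:8]1=[CH:7][CH2:2][O:9][S@@:6](=O)[CH2:5]1>>CC[C:8]([CH:7]=[CH2:2])=[CH2:5].O=[S:6]=[O:9]`. As drawn, from left to right, this step is a retro-hetero-Diels-Alder loss of sulfur dioxide from a sultine to a diene.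

Reading across the arrow, two bonds break, C5-S6 and C2-O9. The drawing asks for more: C8-C7 drops to a single bond, C5-C8 rises to a double bond, C7-C2 rises to a double bond, and O9-S6 rises to a double bond. The chain of four carbons leaves as `[CH2:2]=[CH:7][C:8](=[CH2:5])CC`, which keeps the ethyl group on C8, and the sulfur leaves with both oxygens as `O=S=O`.

We need two conventions to read the path. For the energies, energies are given in electronic energy at B3LYP-D3(BJ)/def2-SVP in the gas phase, unless something else is named, and a barrier is counted from the minimum at the reactant end of the path. The transition state computed for this step is the exo one; the endo one lies lower in energy. For the bonds, by bond order is meant the Wiberg bond order in the IAO basis, by charge the IAO charge.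

We look at C5-S6 and C2-O9, the two bonds that break: 24% into the stretch of the path in which the bonds change, the electronic energy at B3LYP-D3(BJ)/def2-SVP in the gas phase stands at 13.9 kcal/mol above the minimum at the reactant end of the path; C5-S6 is 2.16 Å long (bond order 0.60), C2-O9 is 1.74 Å long (0.67).

Where does the transition state lie? The transition state lies at 42% of the stretch of the path in which the bonds change. How high does it stand? The climb comes out as a barrier of 18.2 kcal/mol in electronic energy above the minimum at the reactant end of the path at B3LYP-D3(BJ)/def2-SVP in the gas phase. Beside it we set a barrier of 23.4 kcal/mol in electronic energy above the minimum at the reactant end of the path at ωB97M-V/def2-TZVP//B3LYP-D3(BJ)/def2-SVP in the gas phase. How far have the two breaking bonds moved at that saddle point? The two breaking bonds have made 55% of their change in bond order at the transition state, on average: by that measure (under 40% early, over 60% late) it is central; where it lies on the way, in per cent of the stretch, is another measure. The path runs in one stage.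

We go past the saddle point and read C5-S6 and C2-O9 again: 50% into the stretch of the path in which the bonds change, the electronic energy at B3LYP-D3(BJ)/def2-SVP in the gas phase stands at 17.6 kcal/mol above the minimum at the reactant end of the path; C5-S6 is 2.34 Å long (bond order 0.35), C2-O9 is 2.09 Å long (0.28). At 50% of that stretch the path is not yet at its end: the energy there lies 11.3 kcal/mol above the minimum at the product end of the path. The calculation gives a reaction energy in electronic energy between the minima at the two ends of the path at B3LYP-D3(BJ)/def2-SVP in the gas phase that comes to 6.3 kcal/mol.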